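Notes to self, reading the groups at the reacting atoms straight off the drawing: `FC(F)(F)C(F)(F)[CH:9]=[CH2:2].Clc1ccc([C:7](=[O:5])[O:3][OH:10])cc1>>FC(F)(F)C(F)(F)[C@H:9]1[CH2:2][O:10]1.Clc1ccc([C:7]([OH:5])=[O:3])cc1`.

As drawn, from left to right, this step is an epoxidation of an alkene by a peracid (the Prilezhaev reaction).

On the alkene, C9 carries one hydrogen and the pentafluoroethyl group, and the carbon of that group bearing two fluorines is bonded directly to C9. C2, at the other end of the double bond, is a methylene end with two hydrogens. The peracid is para-chloroperbenzoic acid. Its C7 stands on a benzene ring with a chlorine atom para to it, and C7 is double-bonded to O5 and single-bonded to O3. O3 is bonded to O10, and O10 bears H10.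

Two molecules stand on the product side. One is the epoxide: C2, C9 and O10 make up its ring, the pentafluoroethyl group is on C9, and C9 is drawn with a defined configuration. The other is para-chlorobenzoic acid, where O3 is the carbonyl oxygen on C7 and O5 bears the former H10.

Going through the bonds: C2-O10 forms, C9-O10 forms and H10-O5 forms. O10-O3 breaks and O10-H10 breaks. O10 passes from O3 to the two alkene carbons, and H10 passes from O10 to O5. C2-C9 drops to a single bond. O3-C7 rises to a double bond, and C7-O5 drops to a single bond.

Both levels are run on one set of geometries, from B3LYP-D3(BJ)/def2-SVP; a reaction energy is the difference between the separate, relaxed molecules of the two sides; electronic energies in the gas phase are used throughout.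

This step's reaction energy is -47.2 kcal/mol at B3LYP-D3(BJ)/def2-SVP and -44.0 kcal/mol at B3LYP-D3(BJ)/def2-TZVP: a shift of +3.2 kcal/mol.

In this class, with 503 steps counted, the shift has its median at +2.8 kcal/mol; +2.3 kcal/mol to +3.4 kcal/mol holds eight of ten; this step, one of those counted, lies inside that span.

With a further step of this class in hand, add 2.8 kcal/mol to the value at B3LYP-D3(BJ)/def2-SVP, and the result estimates that step's reaction energy at B3LYP-D3(BJ)/def2-TZVP; 0.6 kcal/mol is the margin, that span's farthest reach from its median; the margin is on the shift between the two levels alone, not on how accurate either level is.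

For this step the rule yields -47.2 kcal/mol plus 2.8 kcal/mol, that is -44.4 kcal/mol; the value computed at B3LYP-D3(BJ)/def2-TZVP is -44.0 kcal/mol; the difference, 0.4 kcal/mol, is inside the margin.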